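Start with what sits on the reacting atoms in `COC(=O)C[N+:3](=[CH2:4])[O-:9].C/[CH:5]=[CH:7]/C>>COC(=O)C[N:3]1[CH2:4][C@H:5](C)[C@@H:7](C)[O:9]1`. On the left, N3 carries a formal positive charge and has three neighbours: the methylene carbon C4, the oxygen O9 with its formal negative charge, and a methylene group bearing the methyl ester. That ester stands one carbon away from N3 and takes no part in the bond changes. In the alkene, C5 and C7 each carry one methyl group and one hydrogen, and the two methyl groups are drawn trans across the double bond.

As drawn, from left to right, this step is a 1,3-dipolar cycloaddition of a nitrone to an alkene.

Reading across the arrow, two bonds form: C4-C5 and O9-C7. C4-N3 drops to a single bond, and C5-C7 drops to a single bond. The product holds a five-membered ring made of N3, C4, C5, C7 and O9, with the ester side chain still on N3 and one methyl group still on each of C5 and C7. The saddle point, found together with the minima on both sides at B3LYP-D3(BJ)/def2-SVP, has the reacting atoms in a ring of five atoms.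

A chemist planning this reaction wants two energies from those structures. How high is the barrier, and how much energy does the step release? The next question is how far each answer differs from one level to another. Unless the sentence names something else, read every energy as electronic energy at B3LYP-D3(BJ)/def2-SVP in the gas phase and every barrier as measured from the separated molecules. On the geometry's own level, the two molecules face a barrier that comes to 7.1 kcal/mol in electronic energy above the separated molecules at B3LYP-D3(BJ)/def2-SVP in the gas phase. Ring formation comes with a -35.6 kcal/mol reaction energy in electronic energy between the separate, relaxed molecules of the two sides at B3LYP-D3(BJ)/def2-SVP in the gas phase.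

Every other level here is a single point on those same structures. Keep the basis set and change the functional: what is the barrier then? The calculation now arrives at a barrier that comes to 6.0 kcal/mol in electronic energy above the separated molecules at PBE0-D3(BJ)/def2-SVP//B3LYP-D3(BJ)/def2-SVP in the gas phase. From B3LYP-D3(BJ)/def2-SVP to PBE0-D3(BJ)/def2-SVP//B3LYP-D3(BJ)/def2-SVP the barrier, counted from the separated molecules, falls by 1.1 kcal/mol; both barriers are in electronic energy in the gas phase. For the overall step, this single point gives a -42.6 kcal/mol reaction energy in electronic energy between the separate, relaxed molecules of the two sides at PBE0-D3(BJ)/def2-SVP//B3LYP-D3(BJ)/def2-SVP in the gas phase.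

Now try a further functional, again with the same basis set. The saddle point is assigned a barrier that comes to 9.6 kcal/mol in electronic energy above the separated molecules at ωB97X-D/def2-SVP//B3LYP-D3(BJ)/def2-SVP in the gas phase. From B3LYP-D3(BJ)/def2-SVP to ωB97X-D/def2-SVP//B3LYP-D3(BJ)/def2-SVP the barrier, counted from the separated molecules, rises by 2.5 kcal/mol; both barriers are in electronic energy in the gas phase. The overall step stands at a -42.2 kcal/mol reaction energy in electronic energy between the separate, relaxed molecules of the two sides at ωB97X-D/def2-SVP//B3LYP-D3(BJ)/def2-SVP in the gas phase.

What happens when this functional stays and the basis set changes? The same structures now give a barrier that comes to 14.2 kcal/mol in electronic energy above the separated molecules at ωB97X-D/def2-TZVP//B3LYP-D3(BJ)/def2-SVP in the gas phase. From B3LYP-D3(BJ)/def2-SVP to ωB97X-D/def2-TZVP//B3LYP-D3(BJ)/def2-SVP the barrier, counted from the separated molecules, rises by 7.1 kcal/mol; both barriers are in electronic energy in the gas phase. For the finished ring, the entry is a -35.3 kcal/mol reaction energy in electronic energy between the separate, relaxed molecules of the two sides at ωB97X-D/def2-TZVP//B3LYP-D3(BJ)/def2-SVP in the gas phase.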